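What do the drawn structures show? In `CC(=O)[N-:6][N+:1](C)=[CH2:4]` the methylene carbon C4 is doubly bonded to the positively charged N1, which carries a methyl group. The negatively charged N6 next to N1 carries an acetyl group. In `CN(C)[CH:9]=[CH2:7]` the methylene end C7 is doubly bonded to C9, and C9 carries the dimethylamino group.

Which bonds must change? C4-C9 forms and N6-C7 forms. C4-N1 drops to a single bond and C9-C7 drops to a single bond. The product `CC(=O)[N:6]1[N:1](C)[CH2:4][C@H:9](N(C)C)[CH2:7]1` holds a five-membered ring.

How high would the climb be, judged from the structures alone? The forecaster reasoned that the dipole is most electrophilic at C4 and that the enamine is most nucleophilic at C7. The forecaster argued that joining C4 to C9 and C7 to N6 pairs the ends the less helpful way, so charge transfer should help less than it could. The acetyl group was expected to stabilise the starting dipole by spreading the negative charge onto its oxygen. For the reaction energy, the forecaster reasoned that two pi bonds would be traded for two sigma bonds. The forecaster thought that the lost delocalisation of both partners would take back part of that gain.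

In what convention are the energies quoted? Throughout, the level is ωB97M-V/def2-TZVP//B3LYP-D3(BJ)/def2-SVP in the gas phase and the energies are given in electronic energy, unless something else is named; a barrier is counted from the separated molecules.

What is the bare barrier? The endo saddle point stands for a 19.4 kcal/mol barrier in electronic energy above the separated molecules at ωB97M-V/def2-TZVP//B3LYP-D3(BJ)/def2-SVP in the gas phase. On the height of this climb, the blind forecast of 19.0 kcal/mol for the barrier in electronic energy above the separated molecules at ωB97M-V/def2-TZVP//B3LYP-D3(BJ)/def2-SVP in the gas phase lies 0.4 kcal/mol under the calculated value and counts as a hit.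

And the far side of the step? The blind forecast of -36.0 kcal/mol for the reaction energy in electronic energy between the separate, relaxed molecules of the two sides at ωB97M-V/def2-TZVP//B3LYP-D3(BJ)/def2-SVP in the gas phase lies 6.4 kcal/mol over the calculated value.

What does the vibrating molecule add? Zero-point energy is the vibrational energy that a molecule keeps even in its lowest state. For this saddle point, going from electronic energy to electronic energy with zero-point energy at B3LYP-D3(BJ)/def2-SVP in the gas phase raises the barrier, counted from the separated molecules, by 1.2 kcal/mol. With the thermal terms included, going from electronic energy to enthalpy at B3LYP-D3(BJ)/def2-SVP in the gas phase moves the barrier, counted from the separated molecules, by 0.6 kcal/mol, which counts as about the same.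

What does the free energy look like? In the harmonic treatment the calculation gives a 33.5 kcal/mol barrier in free energy (harmonic, 1 atm) above the separated molecules at ωB97M-V/def2-TZVP//B3LYP-D3(BJ)/def2-SVP in the gas phase. With the low modes handled after Grimme it becomes a 34.1 kcal/mol barrier in free energy (low modes after Grimme, 1 atm) above the separated molecules at ωB97M-V/def2-TZVP//B3LYP-D3(BJ)/def2-SVP in the gas phase.

Which standard state is meant? Changing it as well leaves a 32.2 kcal/mol barrier in free energy (low modes after Grimme, 1 M) above the separated molecules at ωB97M-V/def2-TZVP//B3LYP-D3(BJ)/def2-SVP in the gas phase.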